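At the reactant end of the path stand two separate molecules, and every bond in them is still the bond of the drawing. One is `[CH2:2]=[N+:6]=[N-:5]`: C2 is a methylene carbon, double-bonded in this drawing to N6, which carries the formal positive charge, while the terminal N5 carries the formal negative charge. The other is `C/[CH:7]=[CH:3]\C1CCCC1`: C7 and C3 are joined by a double bond, C7 carries a methyl group and C3 carries a cyclopentyl ring, the two substituents standing cis across the double bond. The step joins them to `C[C@H:7]1[CH2:2][N:6]=[N:5][C@H:3]1C1CCCC1`.

The step drawn here, read from left to right, is a 1,3-dipolar cycloaddition of a diazo compound to an alkene.

Reading the two sides against each other settles what has to happen. Two bonds form: C2-C7 joins the methylene carbon to the methyl-bearing alkene carbon, and N5-C3 joins the terminal nitrogen to the carbon bearing the cyclopentyl ring. C7-C3 drops to a single bond, and C2-N6 drops to a single bond. The drawn product carries no formal charges. It holds a five-membered ring with two adjacent nitrogen atoms joined by a double bond, and the methyl and cyclopentyl groups stand on neighbouring ring carbons. What the drawing leaves open is the energy of this change and the place of the transition state along the path.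

Two conventions apply. Here the level is B3LYP-D3(BJ)/def2-SVP in the gas phase, energies are told in electronic energy and a barrier is measured from the complex of the two partners, save where something else is named, and by bond order is meant the Wiberg bond order in the IAO basis.

The atom pairs to watch along the path are C2 with C7 and N5 with C3, the pairs that the two new bonds join. For these pairs, at 26% of the stretch of the path in which the bonds change, the electronic energy at B3LYP-D3(BJ)/def2-SVP in the gas phase is 17.9 kcal/mol above the complex of the two partners, with C2-C7 at 2.35 Å (bond order 0.22), N5-C3 at 2.42 Å (0.18).

Where does the transition state lie on this stretch? 36% of the stretch of the path in which the bonds change lies before the transition state. How far have the bond changes come at that saddle point? Judged by how far the bond changes have come at the transition state, 33% on average (under 40% early, over 60% late), the transition state is early; the per cent of the stretch says where it lies on the way, which is another measure. The path runs in one stage.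

How high does the transition state stand above the complex of the two partners? The calculation arrives at a barrier that comes to 19.2 kcal/mol above the complex of the two partners, in electronic energy at B3LYP-D3(BJ)/def2-SVP in the gas phase. Beside it stands a barrier that comes to 21.8 kcal/mol above the complex of the two partners, in electronic energy at ωB97M-V/def2-TZVP//B3LYP-D3(BJ)/def2-SVP in the gas phase.

Past the saddle point, the labels to read are again C2-C7 and N5-C3, the two new bonds. At 96% of the stretch of the path in which the bonds change, the electronic energy at B3LYP-D3(BJ)/def2-SVP in the gas phase is 18.6 kcal/mol below the complex of the two partners, with C2-C7 at 1.57 Å (bond order 0.96), N5-C3 at 1.72 Å (0.86).

From the point at 96% of that stretch the energy has 9.5 kcal/mol yet to fall to the minimum at the product end of the path. Over the whole step the calculation finds a reaction energy of -28.1 kcal/mol between the minima at the two ends of the path, in electronic energy at B3LYP-D3(BJ)/def2-SVP in the gas phase.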